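`C[C:5]1(C)[CH:1]=[CH:8][CH:9]=[C:2](c2cccc(Cl)c2)[S:7]1`

Two methyl groups sit on C5 in `C[C:5]1(C)[CH:1]=[CH:8][CH:9]=[C:2](c2cccc(Cl)c2)[S:7]1>>C[C:5](C)=[CH:1]/[CH:8]=[CH:9]\[C:2](c1cccc(Cl)c1)=[S:7]`, and a chlorophenyl group sits on C2, its chlorine meta to the bond that joins the aryl ring to C2. Those two carbons are the neighbours of sulfur: S7 is bonded to both of them, in a six-membered ring of five carbons and one sulfur. C5 is the saturated ring carbon, with its two methyl groups, S7 and C1 as its four partners. C2 carries the aryl group, S7 and C9, and has no hydrogen. C1, C8 and C9 each carry one hydrogen. Going round from C5, the ring is drawn with double bonds at C1-C8 and C9-C2 and a single bond at C8-C9.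

One bond breaks in this step: S7-C5 breaks, and the ring opens. The double bonds shift along the chain that results: C1-C8 and C9-C2 drop to single bonds, and C8-C9, C5-C1 and S7-C2 rise to double bonds. The product is an open chain with S7 at one end, bonded to C2 alone, and C5 at the other, its two methyl groups now on a carbon with no bond to sulfur.

As drawn, this reaction is a six-electron ring opening of a 2H-thiopyran, in which the bond from sulfur to the saturated ring carbon breaks, to an open-chain thiocarbonyl compound with a cis middle double bond; a card (a summary in numbers, counted over reactions of one class) of that class is counted over 37 such reactions that we have computed ourselves; all of them start from 2,2-dimethyl-2H-thiopyran, a 2,2-dimethyl-2H-thiopyran with one further group at position 3, 4, 5 or 6, or a 2H-thiopyran whose only group stands at position 6. Measured from the minimum at the reactant end of the path, every barrier here is an electronic energy at ωB97M-V/def2-TZVP//B3LYP-D3(BJ)/def2-SVP in the gas phase. Eight of ten barriers of the card lie between 30.2 kcal/mol and 32.4 kcal/mol; the median is 31.6 kcal/mol. Estimating each member by the median of all the others gives a mean absolute error of 1.2 kcal/mol, and 89% of the members come out within two kcal/mol. The card's estimate for this reaction, made without it, comes to 31.6 kcal/mol. For this reaction the calculation gives a barrier of 31.5 kcal/mol. This barrier lies inside the span in which eight of ten of the card's barriers lie. The estimate is 0.1 kcal/mol too high; this miss is smaller than the card's mean error, 1.2 kcal/mol. At the saddle point, S7-C5: between 2.61 Å and 2.70 Å in eight of ten of the card's reactions, 2.65 Å by the card's estimate, 2.63 Å in the calculation.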